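Start with what sits on the reacting atoms, in the 4-bromophenyl member as drawn: `C[C:7](=[CH2:1])[C:3](F)=[CH2:2].Brc1ccc(C[CH:8]=[O:9])cc1>>C[C:7]1=[C:3](F)[CH2:2][O:9][C@@H:8](Cc2ccc(Br)cc2)[CH2:1]1`. On the diene, C7 carries a methyl group and C3 carries a fluorine, while C1 and C2 are bare methylene ends. The aldehyde carbon C8 carries one hydrogen and a methylene, and O9 is joined to C8 alone. Two bonds form, C1-C8 and C2-O9, and they close a ring of six atoms. In that ring C7-C3 gains double-bond character, and C1-C7, C3-C2 and C8-O9 each drop to a single bond.

The other three members keep that diene and change the aldehyde: `[O:9]=[CH:8]CF` in the fluoro member, `CCOC[CH:8]=[O:9]` in the ethoxy member, `[O:9]=[CH:8]Cc1cccc(Cl)c1` in the 3-chlorophenyl member. What varies stands on the methylene next to C8, one atom away from the reacting carbon. In the fluoro member a fluorine sits there directly, and in the ethoxy member an oxygen does. In the 3-chlorophenyl and 4-bromophenyl members a benzene ring sits there, with its halogen at the meta or the para position. The drawings thus give two pairs.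

What could such a remote change do? The forecaster reasoned that the barrier would depend mainly on how electron-poor the carbonyl carbon is. It argued that a stronger inductive pull from the varied group should make the transition state cheaper. Fluorine should pull hardest and should give the lowest barrier. The ethoxy oxygen was expected to pull less and to come second. The forecaster expected both ring-bearing members above ethoxy, since their halogens stand distant from the reacting site. It reasoned that a meta chlorine would pass on its pull more directly than a para bromine. The 3-chlorophenyl member should then sit slightly below the 4-bromophenyl member.

What has to be known first is the height of each barrier. Throughout, energies are given in electronic energy at ωB97M-V/def2-TZVP//B3LYP-D3(BJ)/def2-SVP in the gas phase and a barrier is counted from the separated molecules, unless something else is named. The members are compared by their endo transition states, and the exo ones are left out. The blind forecast that the barriers would rise in the order the fluoro member, the ethoxy member, the 3-chlorophenyl member and the 4-bromophenyl member holds as far as the calculation tells them apart: in rising order of the barrier in electronic energy above the separated molecules at ωB97M-V/def2-TZVP//B3LYP-D3(BJ)/def2-SVP in the gas phase: the fluoro member, 23.9 kcal/mol; the ethoxy member, 25.2 kcal/mol; the 3-chlorophenyl member, 27.0 kcal/mol, and the 4-bromophenyl member, 27.0 kcal/mol, about the same. Across the series the calculation finds a range of 3.1 kcal/mol between the lowest and the highest value of the barrier in electronic energy above the separated molecules at ωB97M-V/def2-TZVP//B3LYP-D3(BJ)/def2-SVP in the gas phase in the series.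

Is the barrier the one thing that varies? Now the reaction energies. The fluoro aldehyde gives a reaction energy for the fluoro member of -29.1 kcal/mol in electronic energy between the separate, relaxed molecules of the two sides at ωB97M-V/def2-TZVP//B3LYP-D3(BJ)/def2-SVP in the gas phase. Its ethoxy counterpart comes with a reaction energy for the ethoxy member of -26.8 kcal/mol in electronic energy between the separate, relaxed molecules of the two sides at ωB97M-V/def2-TZVP//B3LYP-D3(BJ)/def2-SVP in the gas phase. Next stands a reaction energy for the 3-chlorophenyl member of -28.0 kcal/mol in electronic energy between the separate, relaxed molecules of the two sides at ωB97M-V/def2-TZVP//B3LYP-D3(BJ)/def2-SVP in the gas phase. The remaining aldehyde has a reaction energy for the 4-bromophenyl member of -28.1 kcal/mol in electronic energy between the separate, relaxed molecules of the two sides at ωB97M-V/def2-TZVP//B3LYP-D3(BJ)/def2-SVP in the gas phase. Does the reaction energy go along with the barrier here?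

Among the four members, in two of the four pairs that differ in both, the lower barrier in electronic energy above the separated molecules at ωB97M-V/def2-TZVP//B3LYP-D3(BJ)/def2-SVP in the gas phase goes with the lower reaction energy between the separate, relaxed molecules of the two sides, in the other two with the higher: the two do not go one way together; in one further pair the barrier differs though the reaction energy does not.

Now the transition states themselves. In this part, the bond orders are of Wiberg's kind, in the IAO basis and the charges are IAO charges, at B3LYP-D3(BJ)/def2-SVP. How far have the new bonds come? The two forming bonds have made 41% of their change in bond order on average at the transition state of the fluoro member, and the two forming bonds have made 42% of their change in bond order on average at the transition state of the ethoxy member. The two forming bonds have made 42% of their change in bond order on average at the transition state of the 3-chlorophenyl member, and the two forming bonds have made 42% of their change in bond order on average at the transition state of the 4-bromophenyl member. The transition state is central in all four members.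

Which of the two new bonds stands further on, and is it the same one each time? At the transition state of the fluoro member, C2-O9 is less advanced than C1-C8, and at the transition state of the ethoxy member, C2-O9 is less advanced than C1-C8. At the transition state of the 3-chlorophenyl member, C1-C8 is further along than C2-O9, and at the transition state of the 4-bromophenyl member, C1-C8 is further along than C2-O9.

How evenly do the two change, then? The calculation assigns a synchronicity of 0.77 at the transition state of the fluoro member and a synchronicity of 0.78 at the transition state of the ethoxy member. The two ring-bearing members have a synchronicity of 0.77 at the transition state of the 3-chlorophenyl member and a synchronicity of 0.77 at the transition state of the 4-bromophenyl member.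

One measure remains to check, the gap that the oxygen still has to close. The optimised structures have a C2-O9 distance of 2.14 Å at the transition state of the fluoro member and a C2-O9 distance of 2.11 Å at the transition state of the ethoxy member. For the ring-bearing pair they have a C2-O9 distance of 2.10 Å at the transition state of the 3-chlorophenyl member and a C2-O9 distance of 2.10 Å at the transition state of the 4-bromophenyl member.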